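`CC[CH:3]=[N+:9]=[N-:4].C[C:7]([N+](=O)[O-])=[CH2:2]`

Let me take stock of the bonds. C3-C7 forms. N4-C2 forms. Those are the two new bonds, and I name them by their atoms to keep my footing.

Now the molecules. One partner is `CC[CH:3]=[N+:9]=[N-:4]`. It has an ethyl group on C3, then N9 with a formal positive charge, then N4 at the chain's end with a formal negative charge. The other partner is `C[C:7]([N+](=O)[O-])=[CH2:2]`. There C7 carries a methyl group and a nitro group, and C2 is a plain methylene end. The product is `CC[C@H:3]1[N:9]=[N:4][CH2:2][C@:7]1(C)[N+](=O)[O-]`.

I read the product ring atom by atom. C3, N9, N4, C2, C7, and back to C3. Five members. The ethyl group is still on C3. The methyl and nitro groups are still on C7. Both of these carbons are drawn as stereocentres in the product.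

What else changes in the drawing? C7-C2 drops to a single bond. C3-N9 drops to a single bond. The formal charges on the two nitrogens are gone in the product. In the saddle-point structure the reacting atoms form a ring of five atoms.

My questions, then. Where do the atoms stand at the reactant end of the path, and what is the energy there? Does the path have one stage or several? Where along it does the transition state lie? How high is the barrier? Where do the atoms stand at the product end?

I need conventions before any number. For the energies: barriers are counted from the complex of the two partners; unless something else is named they are given in electronic energy, in the gas phase, at B3LYP-D3(BJ)/def2-SVP. For the rest: the bond orders are of Wiberg's kind, in the IAO basis and the charges are IAO charges.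

I start at the reactant end and look at the two gaps that must close. The calculation finds that at 4% of the stretch of the path in which the bonds change the electronic energy at B3LYP-D3(BJ)/def2-SVP in the gas phase is 5.0 kcal/mol above the complex of the two partners, with C3-C7 at 2.73 Å (bond order 0.05), N4-C2 at 2.55 Å (0.08).

Next I want the shape of the whole path. In the calculation the path runs in one stage.

Now the place of the top. Computed, the transition state comes at 44% of the stretch of the path in which the bonds change. And the verdict on it: judged by how far the bond changes have come, the transition state is early.

Now the two new bonds, each on its own. For the carbon-carbon bond, C3-C7 reaches half of its change at 58% of the stretch of the path in which the bonds change. For the nitrogen-carbon bond, N4-C2 reaches half of its change at 53% of that stretch.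

Now the height. The path's own top gives a barrier of 13.3 kcal/mol in electronic energy above the complex of the two partners at B3LYP-D3(BJ)/def2-SVP in the gas phase. A single-point energy on the same geometries gives a barrier of 14.8 kcal/mol in electronic energy above the complex of the two partners at ωB97M-V/def2-TZVP//B3LYP-D3(BJ)/def2-SVP in the gas phase.

Only the product end is left. I look again at the same two distances, and at the energy. Here at 98% of the stretch of the path in which the bonds change the electronic energy at B3LYP-D3(BJ)/def2-SVP in the gas phase is 19.7 kcal/mol below the complex of the two partners, with C3-C7 at 1.71 Å (bond order 0.87), N4-C2 at 1.54 Å (0.95).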